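Both paths start from the same pair of molecules, so keep them in front of you: the alkyne `CC(C)(c1ccc(F)cc1)[C:2]#[CH:6]` and its partner `C[S:1][OH:7]`. What do the two paths share? Count the drawn changes and you find the same tally on each: two bonds form and one breaks. The bond that breaks is O7-H7 in both. Sulfur S1 bonds to one end of the triple bond, and H7 bonds to the other end. On both product sides, C2-C6 is drawn as a double bond, and so is S1-O7, which starts as a single bond.

Now look at the two alkyne carbons. C2 carries a carbon with two methyl groups and a fluorophenyl ring, and C6 carries a hydrogen. Which of them takes the sulfur? That is the fork.

Here is the sulfur at more substituted carbon path, as drawn: `CC(C)(c1ccc(F)cc1)[C:2]#[CH:6].C[S:1][OH:7]>>CC(C)(c1ccc(F)cc1)[C:2](=[CH2:6])[S@@:1](C)=[O:7]`. On this path C2-S1 forms and C6-H7 forms, and the product is `C=C([S@@](C)=O)C(C)(C)c1ccc(F)cc1`, with a methylene end. Here is the sulfur at less substituted carbon path: `CC(C)(c1ccc(F)cc1)[C:2]#[CH:6].C[S:1][OH:7]>>CC(C)(c1ccc(F)cc1)/[CH:2]=[CH:6]/[S@:1](C)=[O:7]`. On this one C6-S1 forms and C2-H7 forms, and the product is `C[S@](=O)/C=C/C(C)(C)c1ccc(F)cc1`, with the sulfur on the end carbon.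

That leaves you three questions. How far have the bonds come at each transition state? How high is each barrier? And what, if anything, sets the two transition states apart?

Start with the bonds. We follow them through their bond orders, and bond orders are Wiberg bond orders in the IAO basis, at B3LYP-D3(BJ)/def2-SVP. Take the sulfur at more substituted carbon path. Where does the new sulfur bond stand? C2-S1 stands at 46% of its change in bond order at the transition state of the sulfur at more substituted carbon path. And the new bond to H7 at the other end? C6-H7 stands at 37% of its change in bond order.

Now ask the same two questions of the rival path. C6-S1 stands at 47% of its change in bond order at the transition state of the sulfur at less substituted carbon path. For the new bond to H7, C2-H7 stands at 36% of its change in bond order.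

Next come the energies, and you need the convention for them: unless something else is named, barriers are counted from the separated molecules and given in electronic energy, in the gas phase, at ωB97M-V/def2-TZVP//B3LYP-D3(BJ)/def2-SVP. So how high are the two barriers? Going from the sulfur at less substituted carbon path to the sulfur at more substituted carbon path lowers the barrier in electronic energy above the separated molecules at ωB97M-V/def2-TZVP//B3LYP-D3(BJ)/def2-SVP in the gas phase by 5.0 kcal/mol, from 15.0 kcal/mol to 10.0 kcal/mol. That brings us to the verdict of the calculation: the sulfur at more substituted carbon path is favoured over the sulfur at less substituted carbon path, of the paths computed.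

What sets the two transition states apart? Put them side by side and you read that the two paths are about the same in the mean share of their change in bond order that the three forming and breaking bonds have made, the share of its change in bond order that O7-H7 has made and the synchronicity, all at the transition state. Then watch H7 in transit, between the bond it is leaving and the bond it is joining. On one path, O7-H7 and C6-H7 are about equally far along at the transition state of the sulfur at more substituted carbon path. On the other, at the transition state of the sulfur at less substituted carbon path, O7-H7 and C2-H7 are about equally far along.

What about the two products, measured against the starting pair? Here the reaction energy in electronic energy between the separate, relaxed molecules of the two sides at ωB97M-V/def2-TZVP//B3LYP-D3(BJ)/def2-SVP in the gas phase on the sulfur at less substituted carbon path, -31.1 kcal/mol, and that on the sulfur at more substituted carbon path, -30.4 kcal/mol, are about the same.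

One more comparison of barriers remains for you to read beside the gap you have already seen: the barrier in electronic energy above the separated molecules at B3LYP-D3(BJ)/def2-SVP in the gas phase on the sulfur at less substituted carbon path, 9.1 kcal/mol, is higher than that on the sulfur at more substituted carbon path, 3.8 kcal/mol.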